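Notes on this step, for later. Start with the drawing: `C/C=[C:1](/O)[O:8]/[CH:5]=[N:4]/N>>C/C=[C:1](/O)[N:4](N)[CH:5]=[O:8]`. On the left, C1 carries a hydroxyl group and a double bond to a carbon that bears a methyl group, and its remaining bond goes to O8. O8 links C1 to C5. C5 has one hydrogen and a double bond to N4, and N4 carries an amino group. On the right, C1 still has its hydroxyl group and its carbon-carbon double bond, but its neighbour on the other side is now N4. N4 holds the amino group, C1 and C5, and C5 is a formyl carbon with O8 as its carbonyl oxygen.

Now the changes, read off the two drawings. C1-N4 forms and C1-O8 breaks. C5-O8 rises to a double bond and C5-N4 drops to a single bond. The hydroxyl, amino and methyl groups stay outside this list. C1 moves from O8 over to N4.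

At the saddle point, C1, O8, C5 and N4 form a ring of four atoms. That saddle point and the minima on both sides of it were optimised at B3LYP-D3(BJ)/def2-SVP in the gas phase. Every other level in these notes is a single point on those structures.

Open questions: how high is the saddle point over the reactant, what is the energy difference between the two ends, and how far do those two numbers differ from level to level?

Convention for everything below: barriers are counted from the minimum at the reactant end of the path; unless something else is named they are given in electronic energy, in the gas phase, at B3LYP-D3(BJ)/def2-SVP. This step has a barrier in electronic energy above the minimum at the reactant end of the path at B3LYP-D3(BJ)/def2-SVP in the gas phase that comes to 53.0 kcal/mol. Across the step the calculation has a reaction energy of -12.4 kcal/mol in electronic energy between the minima at the two ends of the path at B3LYP-D3(BJ)/def2-SVP in the gas phase.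

Next level by name: the same basis set, with the dispersion term taken away. Here the step has a barrier in electronic energy above the minimum at the reactant end of the path at B3LYP/def2-SVP//B3LYP-D3(BJ)/def2-SVP in the gas phase that comes to 54.3 kcal/mol. For the two ends there is a reaction energy of -10.5 kcal/mol in electronic energy between the minima at the two ends of the path at B3LYP/def2-SVP//B3LYP-D3(BJ)/def2-SVP in the gas phase. At B3LYP-D3(BJ)/def2-SVP, in electronic energy, the D3(BJ) dispersion term lowers the barrier, counted from the minimum at the reactant end of the path, by 1.2 kcal/mol.

The last two levels share a basis set, a different one from the one used so far, and each has its own functional name. Taking them one at a time, the saddle point now stands at a barrier in electronic energy above the minimum at the reactant end of the path at M06-2X/def2-TZVP//B3LYP-D3(BJ)/def2-SVP in the gas phase that comes to 56.1 kcal/mol. The two ends give a reaction energy of -12.1 kcal/mol in electronic energy between the minima at the two ends of the path at M06-2X/def2-TZVP//B3LYP-D3(BJ)/def2-SVP in the gas phase. Going from B3LYP-D3(BJ)/def2-SVP to M06-2X/def2-TZVP//B3LYP-D3(BJ)/def2-SVP, in electronic energy in the gas phase, raises the barrier, counted from the minimum at the reactant end of the path, by 3.0 kcal/mol.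

Then the final single point, which has a barrier in electronic energy above the minimum at the reactant end of the path at ωB97M-V/def2-TZVP//B3LYP-D3(BJ)/def2-SVP in the gas phase that comes to 52.6 kcal/mol. Its two ends give a reaction energy of -13.1 kcal/mol in electronic energy between the minima at the two ends of the path at ωB97M-V/def2-TZVP//B3LYP-D3(BJ)/def2-SVP in the gas phase. Going from B3LYP-D3(BJ)/def2-SVP to ωB97M-V/def2-TZVP//B3LYP-D3(BJ)/def2-SVP, in electronic energy in the gas phase, moves the barrier, counted from the minimum at the reactant end of the path, by 0.4 kcal/mol, which counts as about the same.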